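The forecaster's first thought was that a ring of reacting atoms would pass a group across in a single motion. I follow that reasoning before I look at anything computed.

What do I have? The whole change is `[H]/[N:5]=[C:3]1/CO1.C[O:7][CH2:9][CH3:8]>>C[O:7][C:3]1([NH2:5])CO1.[CH2:8]=[CH2:9]`. To name the players, partner A is `[CH3:8][CH2:9][O:7]C`, which bears H8, O7, C8 and C9, and partner B is `[H]/[N:5]=[C:3]1/CO1`, which bears C3 and N5. From the drawing I read the bonds. N5-H8 forms. C3-O7 forms. C8-H8 breaks. C9-O7 breaks. The methoxy group ends up on C3, the hydrogen on N5, and the two carbons C8 and C9 leave as ethylene. The reacting atoms make a ring of six atoms at the saddle point.

Now the forecaster's argument. The forecaster reasoned that tearing a carbon-oxygen bond and an unactivated carbon-hydrogen bond out of a saturated ether would be costly. It thought that the only payback would come from the two new bonds and the new pi bond of ethylene. The forecaster judged the imine carbon on the small ring to be electrophilic, and it expected this to ease the addition of oxygen. It still expected a tight cyclic arrangement to keep the cost up. That reasoning led to its guessed barrier.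

On geometry, the forecaster thought that cleavage of the ether carbon-oxygen bond would trail the attack on the imine carbon. It therefore expected that bond to be stretched yet still intact at the saddle point. The hydrogen should sit roughly midway between its carbon and the nitrogen. The forecaster argued that making and breaking would balance and that the step would be close to thermoneutral, so it expected a transition state in the middle of the path.

I commit to that and move on to the calculation.

Geometry comes up front. I start with the hydrogen. The optimised saddle point has N5-H8 at 1.34 Å at the transition state. On this distance, the forecast of 1.30 Å for N5-H8 is 0.04 Å shorter than the calculated value and counts as a hit. On its other side I find C8-H8 at 1.37 Å.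

Next the ether bond. It begins with C9-O7 at 1.41 Å at the reactant end of the path. At the top of the path the structure has C9-O7 at 1.78 Å at the transition state. The forecast of 2.05 Å for C9-O7 is 0.27 Å longer than the calculated value.

Now the energy. I fix the convention once: the level is ωB97M-V/def2-TZVP//B3LYP-D3(BJ)/def2-SVP in the gas phase and the energies are given in electronic energy, unless something else is named; a barrier is counted from the separated molecules. The computed climb is a barrier in electronic energy above the separated molecules at ωB97M-V/def2-TZVP//B3LYP-D3(BJ)/def2-SVP in the gas phase that comes to 63.3 kcal/mol. As for the height, the blind forecast of 44.0 kcal/mol for the barrier in electronic energy above the separated molecules at ωB97M-V/def2-TZVP//B3LYP-D3(BJ)/def2-SVP in the gas phase lies 19.3 kcal/mol under the calculated value.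

Where does the cost sit? I split it: the 49.3 kcal/mol of electronic energy to distort partner A, the 22.1 kcal/mol of electronic energy to distort partner B and the electronic interaction energy of -14.8 kcal/mol between them add up to the barrier of 56.6 kcal/mol in electronic energy above the separated molecules at B3LYP-D3(BJ)/def2-SVP in the gas phase.

What remains is the place of the saddle point on the path. I need a measure of it: by bond order is meant the Wiberg bond order in the IAO basis, by charge the IAO charge, at B3LYP-D3(BJ)/def2-SVP. By that measure the four forming and breaking bonds have made 49% of their change in bond order on average at the transition state. Regarding position, the blind forecast that the transition state would be central holds: this is a central transition state.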